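`C[Si](C)(C)[C@@H:8]1[C:9](=O)[CH:7]=[C:4]1C1OCCO1`

Which bonds have to be made and which broken among C4, C7, C8 and C9? You read that off the reaction as drawn: `C[Si](C)(C)[C@@H:8]1[C:9](=O)[CH:7]=[C:4]1C1OCCO1>>C[Si](C)(C)/[CH:8]=[C:4](\C1OCCO1)[CH:7]=[C:9]=O`. The step drawn here, read from left to right, is an electrocyclic ring opening of a cyclobutenone to a vinylketene.

Start with the left side. What is this molecule? Its core is a four-membered ring of carbon atoms, running C8, C9, C7, C4, and C4 is bonded back to C8. C9 is the ketone carbon and carries its oxygen by a double bond. C7 and C4 share the one carbon-carbon double bond of the ring. C7 bears a single hydrogen outside the ring. C4 bears a five-membered dioxolane ring, joined through the carbon between that ring's two oxygens. C8 is the stereocentre of the molecule, and it bears a hydrogen and a trimethylsilyl group.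

Which bond breaks? One: C9-C8, the link between the ketone carbon and the carbon with the silyl group. Which bond forms between atoms that were apart on the left? None is drawn. The three remaining changes are changes of order, all inside the old ring. C9-C7 rises to a double bond. C4-C8 rises to a double bond. C7-C4 drops to a single bond.

What stands on the right? An open chain, with the four-membered ring gone. C9 now bears two double bonds, one to its oxygen and one to C7, and that is the ketene end of the molecule. C8 has become the end of a new double bond to C4, and it bears its hydrogen and the trimethylsilyl group, drawn cis to the dioxolane ring on C4. The dioxolane ring and the trimethylsilyl group are themselves the same on both sides of the arrow.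

Counted from the reactant at its lowest located minimum; in this class one molecule passes through the saddle point; all at B3LYP-D3(BJ)/def2-SVP, geometries and harmonic frequencies too, as an ideal gas at 298.15 K and 1 atm. The Gibbs free energy of activation is the electronic barrier plus the changes in zero-point energy and thermal enthalpy, plus the entropy term, which is minus the temperature times the change in entropy. 25.8 kcal/mol in electronic energy, 23.4 kcal/mol in free energy: a correction of -2.4 kcal/mol. By itself the entropy term is -0.8 kcal/mol: on one molecule's way to the saddle point, translation and nearly all rotation stay as they were. 606 reactions of the class are counted: their median correction is -1.8 kcal/mol, and four of five run from -2.4 kcal/mol to -1.3 kcal/mol; here it lies at the lower end of that range. What to try on a further reaction of the class: take off 1.8 kcal/mol, allow a margin of 0.6 kcal/mol; at least four cases in five stayed inside that. What the median correction gives here, 24.0 kcal/mol, misses the computed 23.4 kcal/mol by 0.6 kcal/mol: inside the margin.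

How often such an estimate holds was counted on some computed cases of the class; for further cases it may hold less often.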